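`O=[CH2:5].N[N:1]=[C:8]=O`

Four atoms, N1, C5, H5 and C8, make up the ring of reacting atoms at the saddle point of this step: `O=[CH2:5].N[N:1]=[C:8]=O>>N[N:1]([CH:8]=O)[CH:5]=O`. In this step a carbon-hydrogen bond forms, a carbon-nitrogen bond forms, a carbon-hydrogen bond breaks and a carbon-nitrogen double bond becomes a single bond; the steps of its class, steps that start from two molecules, taken from a public data set and computed anew, all share this pattern of bonds between the same elements. Membership goes by the changing bonds and by which of them share an atom, not by what else the molecules bear; the largest member has 9 non-hydrogen atoms. One molecule, `[CH2:5]=O`, is formaldehyde: its carbon, C5, carries a doubly bonded oxygen and two hydrogens, one of them H5. The other, `N[N:1]=[C:8]=O`, is an isocyanate: N1 carries an amino group and a double bond to C8, and C8 carries a double bond to oxygen as well. Neither molecule bears a formal charge as drawn, and neither contains a ring. At C5, C5-H5 breaks and N1-C5 forms: the carbon of formaldehyde exchanges one hydrogen for a nitrogen. At C8, C8-H5 forms and N1-C8 drops to a single bond: the carbon with two double bonds takes on the hydrogen. In the product, `N[N:1]([CH:8]=O)[CH:5]=O`, N1 bears three single bonds, to the amino nitrogen, to C5 and to C8, and thus carries two formyl groups; C8 now bears the former H5, and C5 bears the hydrogen that formaldehyde kept. One level throughout, B3LYP-D3(BJ)/def2-SVP, geometries and harmonic frequencies included; 298.15 K, ideal gases at 1 atm each; in this class two molecules meet at the saddle point; each barrier is taken from the separated molecules. A Gibbs free energy of activation adds to the electronic barrier the changes in zero-point energy, thermal enthalpy and, times minus the temperature, entropy. +10.8 kcal/mol: that is the correction of this step, whose barrier is 32.3 kcal/mol in electronic energy and 43.1 kcal/mol in free energy. Taken alone the entropy term amounts to +11.6 kcal/mol; joining two freely moving molecules into one unit at the saddle point trades translation and rotation for vibration. +11.3 kcal/mol is the median correction over 31 of the class's steps, and +10.3 kcal/mol to +13.1 kcal/mol holds four in five of them; the step told here lies inside that range. With only the electronic barrier of a further step in hand: add 11.3 kcal/mol, keep 1.8 kcal/mol as margin; at least four of five counted steps lay inside. Tried on this step: 32.3 kcal/mol and 11.3 kcal/mol add up to 43.6 kcal/mol; the calculation gives 43.1 kcal/mol: 0.5 kcal/mol off, inside the margin.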